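Two bonds have to be made in `CC[C:9]#[N+:6][CH2-:1].[CH2:5]=[CH2:2]>>CC[C:9]1=[N:6][CH2:1][CH2:2][CH2:5]1`: C9-C5 and C1-C2. C5-C2 drops to a single bond, C9-N6 drops from a triple to a double bond, and nothing in the drawing breaks. C9, N6, C1, C2 and C5 then stand in a five-membered ring that carries the ethyl group on C9, and the formal charges on N6 and C1 are gone from the product. The step drawn here, read from left to right, is a 1,3-dipolar cycloaddition of a nitrile ylide to an alkene.

Where do the structures behind the energies come from? The saddle point and the minima on both sides were optimised at B3LYP-D3(BJ)/def2-SVP, and each further level in this text is a single point on those structures. Here the level is B3LYP-D3(BJ)/def2-SVP in the gas phase, energies are told in electronic energy and a barrier is measured from the separated molecules, save where something else is named.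

How high does the saddle point stand at the geometry's own level, and how much energy does the closing of the ring set free? The calculation finds a 2.3 kcal/mol barrier at B3LYP-D3(BJ)/def2-SVP in the gas phase, in electronic energy, above the separated molecules. For the step as a whole there is a reaction energy of -73.8 kcal/mol at B3LYP-D3(BJ)/def2-SVP in the gas phase, in electronic energy, between the separate, relaxed molecules of the two sides.

What does the next level give for this saddle point? The saddle point now carries a 6.9 kcal/mol barrier at B3LYP/def2-SVP//B3LYP-D3(BJ)/def2-SVP in the gas phase, in electronic energy, above the separated molecules. The step as a whole comes with a reaction energy of -68.9 kcal/mol at B3LYP/def2-SVP//B3LYP-D3(BJ)/def2-SVP in the gas phase, in electronic energy, between the separate, relaxed molecules of the two sides. Set against B3LYP-D3(BJ)/def2-SVP, B3LYP/def2-SVP//B3LYP-D3(BJ)/def2-SVP raises the barrier, counted from the separated molecules, by 4.6 kcal/mol; both barriers are in electronic energy in the gas phase.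

How does B3LYP-D3(BJ)/6-31G(d) place this saddle point? Computed there, it has a 1.3 kcal/mol barrier at B3LYP-D3(BJ)/6-31G(d)//B3LYP-D3(BJ)/def2-SVP in the gas phase, in electronic energy, above the separated molecules. A second count is open too: the saddle point carries a 3.9 kcal/mol barrier at B3LYP-D3(BJ)/6-31G(d)//B3LYP-D3(BJ)/def2-SVP in the gas phase, in electronic energy, above the complex of the two partners. Keep basis-set superposition in mind: with a double-zeta basis, partners that sit close use each other's basis functions, so the complex and the saddle point both come out a few kcal/mol too low relative to the separated molecules. The step as a whole comes with a reaction energy of -77.4 kcal/mol at B3LYP-D3(BJ)/6-31G(d)//B3LYP-D3(BJ)/def2-SVP in the gas phase, in electronic energy, between the separate, relaxed molecules of the two sides. Set against B3LYP-D3(BJ)/def2-SVP, B3LYP-D3(BJ)/6-31G(d)//B3LYP-D3(BJ)/def2-SVP moves the barrier, counted from the separated molecules, by 1.0 kcal/mol: the two values count as about the same; both barriers are in electronic energy in the gas phase.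

Two levels remain. What does ωB97X-D/def2-SVP give for the same two questions, the height of the saddle point and the energy of the whole step? Its single point yields a 4.4 kcal/mol barrier at ωB97X-D/def2-SVP//B3LYP-D3(BJ)/def2-SVP in the gas phase, in electronic energy, above the separated molecules. For the whole step, the answer is a reaction energy of -82.8 kcal/mol at ωB97X-D/def2-SVP//B3LYP-D3(BJ)/def2-SVP in the gas phase, in electronic energy, between the separate, relaxed molecules of the two sides. Set against B3LYP-D3(BJ)/def2-SVP, ωB97X-D/def2-SVP//B3LYP-D3(BJ)/def2-SVP raises the barrier, counted from the separated molecules, by 2.1 kcal/mol; both barriers are in electronic energy in the gas phase.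

And what stands at ωB97X-D/6-311+G(d,p), the remaining level? On these structures the saddle point has a 4.9 kcal/mol barrier at ωB97X-D/6-311+G(d,p)//B3LYP-D3(BJ)/def2-SVP in the gas phase, in electronic energy, above the separated molecules. The ring closure comes with a reaction energy of -79.8 kcal/mol at ωB97X-D/6-311+G(d,p)//B3LYP-D3(BJ)/def2-SVP in the gas phase, in electronic energy, between the separate, relaxed molecules of the two sides. Set against B3LYP-D3(BJ)/def2-SVP, ωB97X-D/6-311+G(d,p)//B3LYP-D3(BJ)/def2-SVP raises the barrier, counted from the separated molecules, by 2.6 kcal/mol; both barriers are in electronic energy in the gas phase.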